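The problem as set: take the reaction `C=[CH:5][CH2:1][C:7](=[O:9])[N:3](C)O>>[O:9]=[C:7]=[CH2:1].C=[CH:5][N:3](C)O`. How high is the barrier, and what kind of transition state is this? The convention for the answer comes next. Bond orders (Wiberg, IAO basis) and IAO charges are ours, at B3LYP-D3(BJ)/def2-SVP on the geometries of the RGD1 data set. The saddle point and the energies are that set's own: electronic energies at B3LYP-D3/TZVP in the gas phase, each side as the set optimised it, each molecule on its own. The set assigned the saddle point to this reaction with a trained classifier, and it reports no path followed from it at a DFT level.

I read the structures. The reactant `C=[CH:5][CH2:1][C:7](=[O:9])[N:3](C)O` gives two products, `[CH2:1]=[C:7]=[O:9]` and `C=[CH:5][N:3](C)O`. N3-C5 forms. C1-C5 breaks, and N3-C7 breaks. In the reactant C1 is bonded to both C5 and C7, and C7 is bonded to N3. So the reacting atoms C1, C5, N3 and C7 make a ring of four atoms at the saddle point. I commit to that.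

Now a blind estimate, made from the structures alone. The forecaster reasoned that a four-membered cycle forces a difficult arrangement of orbitals. It thought the substituents on nitrogen would give no help. The forecaster judged the loss of the amide stabilisation to be costly, and it expected the products to be less stable than the reactant. The forecaster therefore expected a high barrier. It also expected C1-C5 to be stretched beyond a normal single bond, and it expected N3-C5 to be long as well.

Next question: how high? For this case the calculation gives a barrier of 86.3 kcal/mol above the reactant. The blind forecast of 58.0 kcal/mol for the barrier lies 28.3 kcal/mol under the calculated value. The two sides differ by a reaction energy that comes to 34.9 kcal/mol. For the way back I note a reverse barrier above the separate products that comes to 51.4 kcal/mol.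

Then the geometry of the ring. The optimised saddle point has lengths of 1.68 Å for N3-C5 and 1.97 Å for C1-C5 and 1.59 Å for N3-C7 at the transition state. On the new bond to nitrogen: the forecast of 2.02 Å for N3-C5 is 0.34 Å longer than the calculated value. The forecast of 2.22 Å for C1-C5 is 0.25 Å longer than the calculated value.

Last question: where does the saddle point stand between the two sides? Counting bond orders, on average the three forming and breaking bonds stand at 48% of their change in bond order. My reading of its kind: this is a central transition state.

The answer: a barrier of 86.3 kcal/mol above the reactant at B3LYP-D3/TZVP; a central transition state.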